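Which bonds have to be made and broken, and between which labelled atoms, in `Cc1cc[c:1](-[c:7]2[n:8][o:9][c:4](=O)[o:6]2)o1>>Cc1cc[c:1]([N:8]=[C:7]=[O:6])o1.O=[C:4]=[O:9]`?

As drawn, from left to right, this step is a loss of carbon dioxide from a dioxazolone to an isocyanate (the Lossen type). Start with the list of bonds. One bond has to be made, C1-N8. Three have to be broken: C1-C7, N8-O9 and C4-O6. Two other bonds change their order, C7-O6 and O9-C4.

Now look at the reactant, `Cc1cc[c:1](-[c:7]2[n:8][o:9][c:4](=O)[o:6]2)o1`, which holds two rings joined by the single bond C1-C7. One ring is a furan, five-membered, with one ring oxygen. C1 is a ring carbon next to that oxygen, and the other carbon next to the oxygen bears a methyl group. The second ring is the dioxazolone, also five-membered, and its atoms run C7, N8, O9, C4, O6 and round to C7 again. C7 carries the furan and is bonded to N8 and O6 in the ring. N8 has two ring neighbours, C7 and O9, and bears no substituent. C4 stands between O9 and O6 and bears a carbonyl oxygen outside the ring, an atom that carries no label.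

Breaking N8-O9 and C4-O6 opens the ring into two fragments. In one, O9-C4 rises to a double bond, and C4 now bears two double bonds to oxygen: this is carbon dioxide, `O=C=O`. In the other, C7-O6 rises to a double bond, and C1-N8 is the new bond: the furan now bears N8, and C7 stands doubly bonded between N8 and O6 in `Cc1ccc(N=C=O)o1`.

Geometries from B3LYP-D3(BJ)/def2-SVP; on them electronic energies in the gas phase, barriers from the reactant at its lowest located minimum. Between M06-2X/def2-TZVP and ωB97M-V/def2-TZVP this step's barrier moves by -4.6 kcal/mol: from 47.9 kcal/mol to 43.3 kcal/mol. Over 132 steps of the class, computed alike, that change has a median of -4.2 kcal/mol; its middle eight tenths run from -4.8 kcal/mol to -3.6 kcal/mol: this step lies inside that span. In eight of ten or more of these steps the class's median, added to the barrier at M06-2X/def2-TZVP, gave the barrier at ωB97M-V/def2-TZVP to within 0.6 kcal/mol: on a next step of the class computed alike allow for that much. Held against this step: the sum, 43.7 kcal/mol, lies 0.4 kcal/mol from the barrier at ωB97M-V/def2-TZVP, 43.3 kcal/mol: inside the allowance.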